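What is the barrier of this step in two kinds of calculation, and what do I allow for on a next step of its class?

Let us read the groups off the drawing, `N[c:7]1[n:3][nH][c:9](O)[cH:1]1>>N[C:7]1=[CH:1][C:9]2(O)N[N:3]12`: an amino group sits on C7, a hydroxyl group sits on C9, and C1, the ring carbon between them, bears one hydrogen.

A class here gathers steps in which the same bonds change; in this step a carbon-nitrogen bond forms, an aromatic carbon-carbon bond becomes a double bond, an aromatic carbon-carbon bond becomes a single bond, two aromatic carbon-nitrogen bonds become single bonds and an aromatic nitrogen-nitrogen bond becomes a single bond; its fellow members are steps that start from one molecule, from two public data sets, recomputed here.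

The class takes in which changing bonds share an atom and leaves out all else in a structure; in size the members go up to 10 non-hydrogen atoms.

The reactant is a single molecule, a pyrazole: a five-membered aromatic ring with two adjacent nitrogens. Going round it from C7, we meet N3, which bears no hydrogen, then the second ring nitrogen, which carries one, then C9, then C1, and so back to C7. C9 and N3 are not neighbours in this ring, and the step joins them: C9-N3 forms. C9-C1 drops to a single bond, C7-N3 drops to a single bond, and C7-C1 rises to a double bond. The product is a bicycle, in which a three-membered ring of C9, N3 and the second nitrogen shares the new C9-N3 bond with a four-membered ring of C9, C1, C7 and N3. C9 is now a saturated carbon with four single bonds, and N3 is a bridgehead nitrogen bonded to C7, C9 and the second nitrogen.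

Counted from the minimum at the reactant end of the path: electronic energies, gas phase, geometries from B3LYP-D3(BJ)/def2-SVP throughout.

84.7 kcal/mol at B3LYP-D3(BJ)/def2-SVP, 80.2 kcal/mol at ωB97M-V/def2-TZVP: this step's barrier moves by -4.5 kcal/mol between the two.

Over 55 steps of the class, computed alike, that change has a median of -5.1 kcal/mol; its middle eight tenths run from -5.6 kcal/mol to -4.1 kcal/mol: this step lies inside that span.

The barrier at ωB97M-V/def2-TZVP of a next step computed alike is estimated by its barrier at B3LYP-D3(BJ)/def2-SVP with the class's median added, give or take 1.0 kcal/mol: in the class itself that held for eight of ten or more of the steps.

For this step the sum of 84.7 kcal/mol and the median is 79.6 kcal/mol; the barrier at ωB97M-V/def2-TZVP is 80.2 kcal/mol, 0.6 kcal/mol away, within the allowance; without the median the distance is 4.5 kcal/mol.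

This step is itself among the 55 steps counted.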